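Notes to self on one fragmentation step, `C[C:8](N)([NH:2][CH:4]=[O:3])[CH3:5]>>[O+:3]#[C-:4].[H]/[N:2]=[C:8](/C)N.[CH4:5]`.

What sits where, read off the drawing. C8 is a saturated carbon with four substituents: the methyl carbon C5, a second methyl group, an amino group and the nitrogen N2. N2 carries one hydrogen and the formyl carbon C4, and C4 carries H4 and the oxygen O3. The reactant `CC(C)(N)NC=O` gives three molecules: carbon monoxide `[C-]#[O+]`, the amidine `[H]/N=C(/C)N` and methane `C`.

Bond bookkeeping. C4-H4 breaks, N2-C4 breaks and C8-C5 breaks. C5-H4 forms, so the methyl group on C8 picks up the formyl hydrogen and becomes methane. C8-N2 rises to a double bond in the amidine, and C4-O3 rises to a triple bond in carbon monoxide. The reacting atoms N2, C4, H4, C5 and C8 form a ring of five atoms at the saddle point.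

What would one expect with only the structures in hand? The forecaster pictured N2 pushing its lone pair toward C8 and expected the methyl carbon to take up H4 with carbanion character. The forecaster reasoned that moving four bonds at once and splitting one molecule into three should be very costly. It reasoned that the amino group on C8 would help by conjugation with the developing double bond, but that moving a hydrogen from a formyl carbon to an alkyl carbon should be intrinsically expensive. On geometry, the forecaster expected C4-H4 to be stretched but not far broken, because it thought the hydrogen transfer would come after the heavy-atom changes. The forecaster argued that N2-C4 should be strongly stretched, since it thought the strengthening carbon-oxygen bond and the growing amidine conjugation would pull that cleavage along. The forecaster concluded that N2-C4 would be the further along of these two.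

Now the saddle point itself. The calculation gives C5-H4 at 1.45 Å and C4-H4 at 1.33 Å and C8-C5 at 2.53 Å and N2-C4 at 1.56 Å at the transition state. On the formyl hydrogen: the forecast of 1.42 Å for C4-H4 came out 0.09 Å too long, which counts as a hit. On the amide bond: the forecast of 1.95 Å for N2-C4 came out 0.39 Å too long.

How far has each bond come? A convention to fix beforehand: charges are IAO charges and bond orders are Wiberg bond orders in the IAO basis, at B3LYP-D3(BJ)/def2-SVP on the data set's geometries. For the carbon-carbon bond the calculation gives a C8-C5 bond order of 0.30 at the transition state, and C8-C5 stands at 70% of its change in bond order. For the two bonds to H4: C5-H4 stands at 41% of its change in bond order, and C4-H4 stands at 41% of its change in bond order. C5-H4 and C4-H4 are about equally far along at the transition state. For the amide bond the calculation gives an N2-C4 bond order of 0.86 at the transition state, and N2-C4 stands at 31% of its change in bond order. Against the methyl departure: C8-C5 is further along than N2-C4 at the transition state. On the amide bond against the formyl bond to hydrogen: the blind forecast that N2-C4 would be further along than C4-H4 at the transition state has the numbers leaning against it: they put C4-H4 ahead, though not by enough on every measure for a firm call.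

Does the methyl carbon carry negative charge there? The calculation gives C5 with a charge of -0.63 e at the transition state and H4 with a charge of 0.13 e. Its former neighbour shows C8 with a charge of 0.26 e, beside a C8-N2 bond order of 1.27. As for where the saddle point stands overall, on average the four forming and breaking bonds stand at 46% of their change in bond order, and the transition state is central.

Only now the energies. Convention: barriers are counted from the reactant as the data set optimised it on its own; unless something else is named they are given in electronic energy, in the gas phase, at B3LYP-D3/TZVP. The RGD1 data set gives the energies, at B3LYP-D3/TZVP; ours, on the set's geometries, are the bond orders and charges, at B3LYP-D3(BJ)/def2-SVP; the set assigned the saddle point to this reaction with a trained classifier, and it reports no path followed from it at a DFT level. The calculation gives an 83.4 kcal/mol barrier in electronic energy at B3LYP-D3/TZVP in the gas phase (above the reactant as the data set optimised it on its own). On the height: the blind forecast of 72.0 kcal/mol for the barrier in electronic energy at B3LYP-D3/TZVP in the gas phase (above the reactant as the data set optimised it on its own) came out 11.4 kcal/mol too low. Comparing the two sides, the calculation gives a reaction energy of 19.4 kcal/mol in electronic energy at B3LYP-D3/TZVP in the gas phase (between the molecules of the two sides, each as the data set optimised it on its own). For the back reaction, three molecules recombining, the calculation gives a reverse barrier in electronic energy at B3LYP-D3/TZVP in the gas phase (above the separate products, each as the data set optimised it on its own) that comes to 64.1 kcal/mol.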